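I start with the bonds to be made and broken in `CC(C)(C)[C:6](=[CH2:8])[C:4](=[OH+])/[CH:5]=[CH:2]/C(F)(F)F>>CC(C)(C)[C+:6]1[CH2:8][C@H:2](C(F)(F)F)[CH:5]=[C:4]1O`. C8-C2 forms, and it is the one new bond. No bond is cut apart outright. C8-C6 drops to a single bond. C5-C2 drops to a single bond. C4-C5 rises to a double bond. I read the chain once more to be sure of the atoms. C8 is a methylene end. C2 bears the trifluoromethyl group. C4 carries the oxygen and joins the two arms. C6 bears the tert-butyl group, and that group stays there. The ring atoms are C8, C2, C5, C4 and C6. The product has a five-membered ring. The positive charge is drawn on the oxygen in the reactant. In the product it is drawn on C6, and the oxygen is a hydroxyl group on C4. C2 is a stereocentre in the product as drawn.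

As drawn, from left to right, this step is a Nazarov cyclisation.

I commit to this reading of the atoms and move on to the energy. How high is the saddle point? From which point do I count? Does the number move when I change the level? What happens when a medium surrounds the ion? I need a convention in place before I quote anything. The level is ωB97M-V/def2-TZVP//B3LYP-D3(BJ)/def2-SVP in the gas phase and the energies are given in electronic energy, unless something else is named; a barrier is counted from the reactant at its lowest located minimum. The climb comes out as a 15.5 kcal/mol barrier in electronic energy above the reactant at its lowest located minimum at ωB97M-V/def2-TZVP//B3LYP-D3(BJ)/def2-SVP in the gas phase. That is my reference number.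

Now the starting point. The path has a reactant end of its own, and that minimum is a second place to start. Counted from there, I get a 13.6 kcal/mol barrier in electronic energy above the minimum at the reactant end of the path at ωB97M-V/def2-TZVP//B3LYP-D3(BJ)/def2-SVP in the gas phase.

Now the level. I keep the geometries and swap only the method for the energy. The barrier in electronic energy above the reactant at its lowest located minimum in the gas phase, always with the saddle point and the minima on both sides as optimised at B3LYP-D3(BJ)/def2-SVP, comes to 15.7 kcal/mol at B3LYP-D3(BJ)/def2-SVP, 15.8 kcal/mol at B3LYP/6-31G(d), 15.6 kcal/mol at B3LYP-D3(BJ)/def2-TZVP and 15.5 kcal/mol at ωB97M-V/def2-TZVP. I check each change against the level of the geometries, one at a time. In electronic energy in the gas phase, the change from B3LYP-D3(BJ)/def2-SVP to B3LYP/6-31G(d)//B3LYP-D3(BJ)/def2-SVP moves the barrier, counted from the reactant at its lowest located minimum, by 0.1 kcal/mol, which counts as about the same. In electronic energy in the gas phase, the change from B3LYP-D3(BJ)/def2-SVP to B3LYP-D3(BJ)/def2-TZVP//B3LYP-D3(BJ)/def2-SVP moves the barrier, counted from the reactant at its lowest located minimum, by 0.1 kcal/mol, which counts as about the same.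

The medium comes last. I take one solvent with its two models. Going from the gas phase to a conductor-like polarizable continuum model of acetonitrile at B3LYP-D3(BJ)/def2-SVP, in electronic energy, lowers the barrier, counted from the reactant at its lowest located minimum, by 3.2 kcal/mol. Going from the gas phase to the SMD (solvation model based on density) continuum model of acetonitrile at B3LYP-D3(BJ)/def2-SVP, in electronic energy, lowers the barrier, counted from the reactant at its lowest located minimum, by 3.5 kcal/mol. Then I take the other solvent, again with its two models. Going from the gas phase to a conductor-like polarizable continuum model of toluene at B3LYP-D3(BJ)/def2-SVP, in electronic energy, lowers the barrier, counted from the reactant at its lowest located minimum, by 1.8 kcal/mol. Going from the gas phase to the SMD (solvation model based on density) continuum model of toluene at B3LYP-D3(BJ)/def2-SVP, in electronic energy, lowers the barrier, counted from the reactant at its lowest located minimum, by 1.3 kcal/mol.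

Where does the step lead? The ring closure shows a -18.9 kcal/mol reaction energy in electronic energy between the minima at the two ends of the path at B3LYP-D3(BJ)/def2-SVP in the gas phase. It also shows a -19.8 kcal/mol reaction energy in electronic energy between the minima at the two ends of the path at ωB97M-V/def2-TZVP//B3LYP-D3(BJ)/def2-SVP in the gas phase.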